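The chloro member: `Cl[C:6]#[N+:7][O-:2].C[CH:8]=[S:9]>>C[C@@H:8]1[O:2][N:7]=[C:6](Cl)[S:9]1`

The hydrogen member: `[CH:6]#[N+:7][O-:2].C[CH:8]=[S:9]>>C[C@@H:8]1[O:2][N:7]=[CH:6][S:9]1`

One class holds both reactions shown: taken from left to right as drawn, either one is a 1,3-dipolar cycloaddition of a nitrile oxide to a thiocarbonyl group.

The single change between the two reactions is one group: the chloro member carries a chlorine atom on C6 where the hydrogen member carries a hydrogen atom. In either member the left-hand side holds two molecules, a nitrile oxide with the chain C6, N7, O2 and a thiocarbonyl compound with C8 double-bonded to S9. The right-hand side holds one molecule, a ring of five atoms running C8, O2, N7, C6, S9. Two bonds form, C6-S9 and O2-C8, and they close that ring. C6-N7 is a triple bond on the left and a double bond on the right. S9-C8 drops to a single bond. The formal charges on N7 and O2 are gone from the right-hand side. The changed group stands on C6 on both sides, so it sits directly on an atom whose bonds change, and in the ring that carbon lies between N7 and S9.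

Lower means further towards the negative; at 1.0 kcal/mol or less apart, two reaction energies are too close to call; what is compared throughout is the electronic reaction energy at B3LYP-D3(BJ)/def2-SVP; a reaction energy is, for both members, the difference between the separate, relaxed molecules of the two sides, left-hand side subtracted from right-hand side; the structures of reactants and products were optimised once, in the gas phase, and both media use them.

The chloro member's reaction energy in the gas phase amounts to -49.8 kcal/mol, the hydrogen member's to -41.9 kcal/mol: a difference of 7.9 kcal/mol, and the chloro member lies lower.

For the reaction energy in a conductor-like polarizable continuum model of acetonitrile the calculation returns -48.4 kcal/mol for the chloro member and -40.2 kcal/mol for the hydrogen member: a difference of 8.2 kcal/mol, and the chloro member lies lower.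

On paper, the hydrogen member's reaction forwards and the chloro member's backwards add up to an exchange, whose energy is the hydrogen member's reaction energy less the chloro member's.

On going from the gas phase to the conductor-like model of acetonitrile the reaction energy of the chloro member shifts by +1.4 kcal/mol, the one of the hydrogen member by +1.7 kcal/mol; the difference reads +7.9 kcal/mol in the gas phase and +8.2 kcal/mol in the conductor-like model of acetonitrile and so changes by 0.3 kcal/mol.

For 83 counted pairs from 59 reactions of the class, signs aside, the median is 2.1 kcal/mol for a reaction energy's shift and 0.2 kcal/mol for a difference's change, and 0.9 kcal/mol bounds the change in eight pairs out of ten; ranking is possible in the gas phase for 55 pairs: in the conductor-like model of acetonitrile the ranking comes out the same in 53, opposite in none, too close to call in 2; this pair is one of the pairs counted for the class.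

For a pair of the class that was not counted, estimate the difference in the conductor-like model of acetonitrile by the one in the gas phase; eight times out of ten the two lie within 0.9 kcal/mol; in 53 of the 55 ranked pairs the lower member stays the same; for a single reaction energy the median shift is 2.1 kcal/mol: at least twice a difference's 0.2 kcal/mol; whether the continuum model is right in itself, these counts do not say.

The rule, applied to this pair, misses by 0.3 kcal/mol, within the 0.9 kcal/mol allowed; in the gas phase as in the conductor-like model of acetonitrile, the lower reaction energy belongs to the chloro member.

How often such an estimate holds was counted on some computed cases of the class; for further cases it may hold less often.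

On the same geometries the more reliable ωB97M-V/def2-TZVP gives gas-phase reaction energies of -57.8 kcal/mol for the chloro member and -48.6 kcal/mol for the hydrogen member.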